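Groups, straight off the drawing: `C/[N+:3]([CH2-:1])=[CH:10]/[C:2](C)=[O:9].C[C:7]#[CH:4]>>C[N:3]1[CH2:1][CH:4]=[C:7](C)[C@H:10]1[C:2](C)=[O:9]`. N3 carries a methyl group and has a formal plus charge. C1 is a methylene end bonded to N3, and it bears the formal minus charge. C10 is the other carbon on N3, drawn with a double bond to it and carrying one hydrogen. The acetyl group sits on C10: C2 is its carbonyl carbon, with a methyl group on it, and O9 is its oxygen. That gives a chain of three atoms, C1, N3 and C10, with the formal charges on C1 and N3 and the acetyl group at the C10 end.

The other reactant is propyne. C7 is the inner alkyne carbon and carries the methyl group. C4 is the terminal alkyne carbon and carries a hydrogen.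

Now the product. C1 ends up bonded to C4, and C10 ends up bonded to C7, so C1-C4 forms and C10-C7 forms. Both are new carbon-carbon bonds, and both form in the same step. C7-C4 drops to a double bond. Walking round the product from N3 through C1, C4, C7 and C10 and back to N3 gives a five-membered ring. The formal charges are gone: N3 is now a neutral amine nitrogen with three single bonds, to its methyl group, to C1 and to C10. The acetyl group stays on C10 and the methyl group stays on C7, so these two groups end up on neighbouring ring atoms. C10 is now a stereocentre, bearing a hydrogen, the acetyl group, N3 and C7. In the transition state of this step, the acetyl carbonyl group is s-cis to the reacting N3-C10 double bond.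

Energies are electronic, at B3LYP-D3(BJ)/def2-SVP; the barrier is counted from the complex of the two partners; each number in a solvent rests on single points at the gas-phase geometries and is set against the gas phase; 0.5 kcal/mol or less counts as about the same. The calculation gives this step a barrier of 11.9 kcal/mol in the gas phase. Acetonitrile raises the barrier by 0.6 kcal/mol in the conductor-like model and raises it by 0.4 kcal/mol in SMD: the second counts as about the same as in the gas phase. Toluene raises the barrier by 0.3 kcal/mol in the conductor-like model and raises it by 0.2 kcal/mol in SMD: both count as about the same as in the gas phase. Between the two solvents in the conductor-like model the barrier differs by 0.3 kcal/mol, which counts as about the same. Charges are IAO charges. The labelled atoms are C1, N3, C10, C2 and O9 in the nitrogen-bearing reactant and C4 and C7 in propyne; at them C10-C7 and C1-C4 form and C7-C4 drops to a double bond. Signs aside, the labelled atoms bear 0.15 e less charge at the transition state than at the reactant end of the path. Of every 100 of the 7,221 steps computed alike whose labelled atoms bear over 0.10 e less charge, signs aside, at the transition state, acetonitrile in the conductor-like model lowers the barrier in 31, leaves it about the same in 37 and raises it in 32: this step is one of the 32 with the higher barrier; in SMD acetonitrile leaves this step's barrier about the same.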